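Notes to self on this cycloaddition. The forecaster saw the two structures, the bonds that change, the level and the medium; it saw no number from the calculation. Partner A is `[O:8]=[N+:3]([O-:1])C(F)(F)F`, which bears O1, N3 and O8, and partner B is `[CH:6]#[C:4]C`, which bears C4 and C6. N3 carries the trifluoromethyl group and both oxygens. C4 carries the methyl group, and C6 is the terminal carbon with its hydrogen. Two bonds form, O8-C6 and O1-C4, and in the drawn product they close a five-membered ring of N3, O1, C4, C6 and O8. O8-N3 drops to a single bond, and C4 and C6 end up joined by a double bond.

The forecaster pictured the nitro group as a reluctant dipole. It reasoned that bending the two oxygens toward the alkyne would give up much of their stabilized arrangement before any new bond paid this back. The forecaster thought that the trifluoromethyl group would lower the empty orbital of the nitro group, and it reasoned that the same group would make the oxygens less nucleophilic. The forecaster judged that the net effect of that group on the barrier would be minor. The forecaster concluded that the barrier should be high for a cycloaddition, above what good dipoles need.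

The two new bonds were expected to differ. The forecaster reasoned that the methyl group on C4 would polarize the triple bond, and it expected C6 to carry the larger coefficient in the filled orbital. C6 should also be the more accessible end. O8-C6 should therefore be shorter at the transition state than O1-C4, which the forecaster thought more hindered by the methyl group and electronically less favoured. The forecaster assumed that the reaction would release only a limited amount of energy, and it concluded that the transition state should be central.

Now the calculation. The optimised saddle point carries a single imaginary frequency of 499i cm-1, and the path runs in one stage. The structure has O8-C6 measuring 1.95 Å at the transition state. On that distance, the forecast of 2.08 Å for O8-C6 came out 0.13 Å too long, which counts as a hit. On the methyl side stands O1-C4 measuring 2.02 Å. The forecast of 2.30 Å for O1-C4 came out 0.28 Å too long. O1-C4 at the transition state, 2.02 Å, is longer than O8-C6, 1.95 Å. For scale, the closed ring has O8-C6 measuring 1.39 Å at the product end of the path and O1-C4 measuring 1.40 Å.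

How far have the bonds come? By bond order is meant the Wiberg bond order in the IAO basis, by charge the IAO charge, at B3LYP-D3(BJ)/def2-SVP. The saddle point has a bond order of 0.43 for O8-C6 at the transition state and a bond order of 0.38 for O1-C4. Around N3 the structure has a bond order of 1.27 for O8-N3 and a bond order of 1.28 for N3-O1. Between the two alkyne carbons stands a bond order of 2.37 for C6-C4. O8-C6 has made 43% of its change in bond order, and O1-C4 has made 39% of its change in bond order. O8-C6 and O1-C4 are about equally far along at the transition state. O8-C6 makes up 52% of the stretching of the two forming bonds in the imaginary mode, and O1-C4 makes up 48% of the stretching of the two forming bonds in the imaginary mode. The two forming bonds have made 41% of their change in bond order on average at the transition state. On where the saddle point lies along the path, the blind forecast that the transition state would be central holds: the saddle point is central.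

Turning to energy, the level is ωB97M-V/def2-TZVP//B3LYP-D3(BJ)/def2-SVP in the gas phase and the energies are given in electronic energy with zero-point energy, unless something else is named; a barrier is counted from the separated molecules. Between the frontier orbitals of the two partners, the gap from the HOMO of partner B to the LUMO of partner A at B3LYP-D3(BJ)/def2-SVP, 4.4 eV, is smaller than the gap from the HOMO of partner A to the LUMO of partner B at B3LYP-D3(BJ)/def2-SVP, 10.6 eV. Partner B has given up 0.20 e of charge at the transition state, and partner A has taken up 0.20 e of charge at the transition state. Splitting the climb into its parts, the 19.8 kcal/mol of electronic energy to distort partner A, the 10.5 kcal/mol of electronic energy to distort partner B and the electronic interaction energy of -11.9 kcal/mol between them add up to the barrier of 18.4 kcal/mol in electronic energy above the separated molecules at B3LYP-D3(BJ)/def2-SVP in the gas phase. The barrier to remember from this study is a 25.4 kcal/mol barrier in electronic energy with zero-point energy above the separated molecules at ωB97M-V/def2-TZVP//B3LYP-D3(BJ)/def2-SVP in the gas phase. The blind forecast of 28.0 kcal/mol for the barrier in electronic energy with zero-point energy above the separated molecules at ωB97M-V/def2-TZVP//B3LYP-D3(BJ)/def2-SVP in the gas phase came out 2.6 kcal/mol too high.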